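The forecaster had only the drawn structures, the list of bonds that change, and the method to be used; it had no energy, no distance and no geometry from any calculation. The reaction as drawn is `C[CH:1]=[O:3].C[CH:9]=[N+:6]=[N-:4]>>C[CH:1]1[O:3][N:4]=[N:6][CH:9]1C`. To name the two molecules, partner A is `C[CH:9]=[N+:6]=[N-:4]`, which bears N4, N6 and C9, and partner B is `C[CH:1]=[O:3]`, which bears C1 and O3. Two new bonds have to be made. C1-C9 forms between the two carbon atoms that each carry a methyl group and a hydrogen. O3-N4 forms between the carbonyl oxygen and the end nitrogen of the diazo unit. These two bonds close a ring of five atoms: C1, O3, N4, N6 and C9.

The forecaster reasoned that C9 is the nucleophilic end of the diazo compound and that its methyl group feeds it further. It reasoned that C1 is the electrophilic end of the aldehyde, polarised by O3. The carbon-carbon bond was therefore expected to be the tighter of the two contacts at the transition state. The forecaster thought that oxygen and nitrogen would repel each other through their lone pairs, so that their contact should still be long. On the energy, the forecaster argued that a carbonyl group would be a poorer partner for this kind of ring closure than a simple alkene, while the diazo compound should be reactive, and it guessed a middling barrier from that. The forecaster assumed that the reaction would release energy, and it inferred that the saddle point should therefore come early.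

Now to what the calculation gives, geometry first. The saddle point has O3-N4 at 2.20 Å and C1-C9 at 1.95 Å at the transition state, and its reacting atoms make the ring of five already counted from the drawing. For scale, the finished ring shows an O3-N4 distance of 1.40 Å at the product end of the path and a C1-C9 distance of 1.54 Å. The structure carries a single imaginary frequency of 477i cm-1. Within that motion, C1-C9 makes up 78% of the stretching of the two forming bonds in the imaginary mode.

How much bonding is there at that point? A word on the measure: the bond orders are of Wiberg's kind, in the IAO basis and the charges are IAO charges, at B3LYP-D3(BJ)/def2-SVP. By that measure, the bond order of O3-N4 at the transition state, 0.25, is smaller than that of C1-C9, 0.51. Set against the product, C1-C9 has covered 52% of the way to its product bond order at the transition state, and O3-N4 has covered 24% of the way to its product bond order. On the course of the reaction, the path runs in one stage, and along the path C1-C9 changes before O3-N4.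

Then the height of the climb. As a convention, energies are given in electronic energy at M06-2X/def2-TZVP//B3LYP-D3(BJ)/def2-SVP in the gas phase, unless something else is named, and a barrier is counted from the separated molecules. The calculation gives a 14.2 kcal/mol barrier in electronic energy above the separated molecules at M06-2X/def2-TZVP//B3LYP-D3(BJ)/def2-SVP in the gas phase. With the other two methods alongside, the same saddle point gives a barrier in electronic energy above the separated molecules in the gas phase of 12.2 kcal/mol at B3LYP-D3(BJ)/def2-SVP, 12.5 kcal/mol at ωB97M-V/def2-TZVP and 14.2 kcal/mol at M06-2X/def2-TZVP. The cost of bending each molecule into shape can be split off: the electronic distortion energy of partner B at B3LYP-D3(BJ)/def2-SVP in the gas phase, 14.3 kcal/mol, is smaller than that of partner A, 21.3 kcal/mol. Against that cost the calculation sets an electronic interaction energy of -23.3 kcal/mol between the two distorted partners at the transition state at B3LYP-D3(BJ)/def2-SVP in the gas phase.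

That leaves the four guesses, one at a time. On the oxygen-nitrogen contact, the blind forecast of 2.45 Å for O3-N4 at the transition state came out 0.25 Å too long. On the carbon-carbon contact, the forecast of 2.15 Å for C1-C9 came out 0.20 Å too long. On the energy, the blind forecast of 17.0 kcal/mol for the barrier in electronic energy above the separated molecules at M06-2X/def2-TZVP//B3LYP-D3(BJ)/def2-SVP in the gas phase came out 2.8 kcal/mol too high. On where the saddle point lies along the path, the blind forecast that the transition state would be early holds: the saddle point is early.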